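`O=[C:3]=[C:5](Cl)Cl.Cl[C:8]#[CH:9]`

Two chlorine atoms sit on C5 of the ketene `O=[C:3]=[C:5](Cl)Cl`, and its neighbour C3 carries the oxygen. The alkyne `Cl[C:8]#[CH:9]` bears one chlorine on C8 and one hydrogen on C9. The product is `O=[C:3]1[C:5](Cl)(Cl)[CH:9]=[C:8]1Cl`. As drawn, from left to right, this step is a [2+2] cycloaddition of a ketene with an alkyne to a cyclobutenone. Two bonds form: C5-C9 joins the ketene carbon bearing the two chlorines to the alkyne carbon bearing hydrogen, and C3-C8 joins the ketene carbon bearing oxygen to the alkyne carbon bearing chlorine. C5-C3 drops to a single bond, and C8-C9 drops to a double bond. The drawn product has a four-membered ring of C3, C5, C9 and C8, in which C5 is saturated and the carbonyl carbon C3 stands between C5 and the chlorine-bearing C8. Every barrier is taken from the separated molecules; the level is B3LYP-D3(BJ)/def2-SVP throughout, and the kind of energy is electronic; every structure stays as optimised in the gas phase; a solvent model changes the energy alone. In the gas phase this step's barrier is 16.8 kcal/mol; in a conductor-like polarizable continuum model of acetonitrile it is 14.4 kcal/mol, a shift of -2.4 kcal/mol with the change of medium. Looking at all 80 counted steps of this class, the barrier shifts by a median of -1.7 kcal/mol, in eight of ten steps by -3.2 kcal/mol to -0.4 kcal/mol; this step is one of the counted; it lies within that span. When a further step of the class is taken up, to get the barrier in the conductor-like model of acetonitrile, take 1.7 kcal/mol off the one in the gas phase; the margin on that is 1.5 kcal/mol (so far does the span reach from its median); such a margin leaves the continuum model's own error aside; the margin of this class is larger than half of its median shift (1.5 kcal/mol against 1.7 kcal/mol): in eight of ten counted steps the barrier shifts the same way, by -3.2 kcal/mol at one end and -0.4 kcal/mol at the other. Taking this step as the case, 16.8 kcal/mol less 1.7 kcal/mol is 15.1 kcal/mol, beside 14.4 kcal/mol computed in the conductor-like model of acetonitrile, a distance of 0.7 kcal/mol, inside the margin; without the 1.7 kcal/mol of the rule the gap is 2.4 kcal/mol.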